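`C[C@@]1(CO)C[C@@H:8]2[CH:4]=[CH:2][C@H:5]1[N:9]=[N:6]2`

Two bonds have to break in this step, C8-N6 and N9-C5, and you can find both in the labelled drawing: `C[C@@]1(CO)C[C@@H:8]2[CH:4]=[CH:2][C@H:5]1[N:9]=[N:6]2>>C[C@@]1(CO)C[CH:8]=[CH:4][CH:2]=[CH:5]1.[N:6]#[N:9]`. As drawn, from left to right, this step is a retro-Diels-Alder loss of dinitrogen from the bridged adduct of an azine and an alkene or allene. Start with the reactant alone, `C[C@@]1(CO)C[C@@H:8]2[CH:4]=[CH:2][C@H:5]1[N:9]=[N:6]2`, and read it atom by atom. C8 and C5 are the two bridgehead carbons, and each carries one nitrogen: N6 is bonded to C8, N9 is bonded to C5. Three bridges of two atoms each run between those bridgeheads. One is C4 and C2, joined by a double bond. One is N6 and N9, also joined by a double bond. The third is a methylene group and a quaternary carbon; that carbon carries a methyl group and a hydroxymethyl group and is bonded to C5, and the methylene group is bonded to C8. Any two of these bridges close a six-membered ring.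

Nothing joins two atoms that were unbonded in the reactant. The drawing shows other changes as well. C8-C4 rises to a double bond, C5-C2 rises to a double bond, C2-C4 drops to a single bond, and N6-N9 rises to a triple bond. The six carbons stay in one ring as the diene `C[C@]1(CO)C=CC=CC1`, with the methyl and hydroxymethyl groups still on their carbon, and the two nitrogens leave as `N#N`. That is what the drawing tells you; the rest comes from the path.

Two conventions for what comes. The level is B3LYP-D3(BJ)/def2-SVP in the gas phase, the energies are given in electronic energy and a barrier is counted from the minimum at the reactant end of the path, unless something else is named. Alongside that, by bond order is meant the Wiberg bond order in the IAO basis.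

Where does the transition state lie? The transition state lies at 24% of the stretch of the path in which the bonds change. How high is the barrier? The calculation gives a 6.2 kcal/mol barrier in electronic energy above the minimum at the reactant end of the path at B3LYP-D3(BJ)/def2-SVP in the gas phase. Right beside it stands a 9.6 kcal/mol barrier in electronic energy above the minimum at the reactant end of the path at ωB97M-V/def2-TZVP//B3LYP-D3(BJ)/def2-SVP in the gas phase. Take C8-N6 and N9-C5 now: once 24% of the stretch of the path in which the bonds change lies behind, the electronic energy at B3LYP-D3(BJ)/def2-SVP in the gas phase has come to 6.2 kcal/mol above the minimum at the reactant end of the path; C8-N6 measures 1.81 Å (bond order 0.59), N9-C5 measures 1.82 Å (0.60).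

How far have C8-N6 and N9-C5 come at the transition state? Judged by how far the bond changes have come at the transition state, 36% on average (under 40% early, over 60% late), the transition state is early; the per cent of the stretch says where it lies on the way, which is another measure. Which of C8-N6 and N9-C5 has come further there? C8-N6 and N9-C5 are about equally far along at the transition state. Do C8-N6 and N9-C5 change one after the other, or side by side? Along the path C8-N6 and N9-C5 change together. Along the path the bonds change in one stage. At what share of the stretch does each of C8-N6 and N9-C5 reach the middle of its change? C8-N6 reaches half of its change at 33% of the stretch of the path in which the bonds change, and N9-C5 reaches half of its change at 34% of that stretch.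

Now look again at C8-N6 and N9-C5: once 99% of the stretch of the path in which the bonds change lies behind, the electronic energy at B3LYP-D3(BJ)/def2-SVP in the gas phase has come to 26.0 kcal/mol below the minimum at the reactant end of the path; C8-N6 measures 2.58 Å (bond order 0.04), N9-C5 measures 2.50 Å (0.05). From the point at 99% of that stretch the energy has 12.3 kcal/mol yet to fall to the minimum at the product end of the path. The step has a reaction energy that comes to -38.3 kcal/mol in electronic energy between the minima at the two ends of the path at B3LYP-D3(BJ)/def2-SVP in the gas phase.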